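`O=c1o[cH:1][cH:8][cH:3][c:7]1F.C[C:2]#[C:4]c1ccccc1>>C[C:2]1=[C:4](c2ccccc2)[C@@H:1]2OC(=O)[C@@:7]1(F)[CH:3]=[CH:8]2`

`O=c1o[cH:1][cH:8][cH:3][c:7]1F.CS[C:4]#[C:2]C>>CS[C:4]1=[C:2](C)[C@:7]2(F)C(=O)O[C@H:1]1[CH:8]=[CH:3]2`

Taken from left to right as drawn, the one reaction is a Diels-Alder reaction of a 2-pyrone with an alkyne and so is the other.

One group on one carbon separates these two reactions: C4 carries a phenyl group in the phenyl member and a methylthio group in the methylthio member. Two molecules stand on the left-hand side of each reaction. In both members, one of them is a pyrone ring with a ring oxygen, a carbonyl group and a fluorine atom. The other is an alkyne with a methyl group at one end and the changed group at the other. One molecule stands on the right-hand side, a bridged bicycle: a carbon ring with two double bonds, spanned by a bridge made of the ring oxygen and the carbonyl carbon.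

Two new bonds appear on the right-hand side. C7-C2 forms between the ring carbon bearing fluorine and the alkyne carbon bearing the methyl group. C1-C4 forms between the ring carbon next to the oxygen and the alkyne carbon bearing the changed group. In the old pyrone ring, C7-C3 and C8-C1 each drop to a single bond, and C3-C8 rises to a double bond. C2-C4 drops from a triple bond to a double bond.

The changed group stands directly on an atom whose bonds change. On the left-hand side that atom is the alkyne carbon C4; on the right-hand side it is the double-bond carbon C4, at one end of the new C1-C4 bond. The group is attached through a ring carbon in the phenyl member and through sulfur in the methylthio member.

Reactants and products keep their gas-phase structures, and the solvent model is applied to these in a single-point calculation; only the medium changes; the reaction energies stay electronic and at B3LYP-D3(BJ)/def2-SVP; for both members the reaction energy is taken between the separate, relaxed molecules of the two sides, right-hand side less left-hand side; reaction energies are ranked with their signs, the more negative being the lower, and not ranked at 1.0 kcal/mol or less apart.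

For the reaction energy in the gas phase the calculation returns -36.3 kcal/mol for the phenyl member and -38.8 kcal/mol for the methylthio member: the methylthio member is lower in reaction energy by 2.5 kcal/mol.

The reaction energies in a conductor-like polarizable continuum model of toluene are -35.4 kcal/mol (the phenyl member) and -37.7 kcal/mol (the methylthio member): a difference of 2.3 kcal/mol, and the methylthio member lies lower.

The methylthio member's reaction energy less the phenyl member's equals the energy of an exchange on paper, in which the methylthio member's reaction runs forwards and the phenyl member's backwards.

On going from the gas phase to the conductor-like model of toluene the reaction energy of the phenyl member shifts by +0.9 kcal/mol, the one of the methylthio member by +1.1 kcal/mol; that takes the difference from -2.5 kcal/mol to -2.3 kcal/mol: a change of 0.2 kcal/mol.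

Within the class (533 counted pairs from 315 reactions), a reaction energy shifts by 1.1 kcal/mol in the median, a difference by 0.3 kcal/mol (sizes only); eight in ten differences change by 0.5 kcal/mol at most; a lower member can be named in the gas phase in 414 pairs: in the conductor-like model of toluene the same member is lower in 395, the other in none, and the call is too close in 19; that count includes this pair.

Looking ahead to the next pair of this class, carry the difference in the gas phase over unchanged; eight times out of ten the difference in the conductor-like model of toluene lies within 0.5 kcal/mol of that; the ranking is kept in 395 of 414 ranked pairs; one reaction energy alone shifts by 1.1 kcal/mol in the median, at least double the 0.3 kcal/mol of a difference; agreement between the two settings is counted; the accuracy of the continuum model is a separate matter.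

This pair's own difference changes by 0.2 kcal/mol between the two settings, within the rule's 0.5 kcal/mol; and the methylthio member keeps the lower reaction energy from the gas phase to the conductor-like model of toluene.

How often such an estimate holds was counted on some computed cases of the class; for further cases it may hold less often.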